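Note to self, groups at the reacting atoms come first, so here is the step as drawn: `COC(=O)[N-:5]/[N+:8](C)=[N:2]/C.c1csc([C:3]#[CH:1])c1>>COC(=O)[N:5]1[N:8](C)[N:2](C)[C:3](c2cccs2)=[CH:1]1`. As drawn, from left to right, this step is a 1,3-dipolar cycloaddition of an azimine to an alkyne.

In `COC(=O)[N-:5]/[N+:8](C)=[N:2]/C` the reacting atoms are a chain of three nitrogens: N5, N8 and N2. N5 is one end. It has the formal negative charge and carries a methoxycarbonyl group, with the carbonyl carbon bonded straight to N5. N8 is the middle atom, with the formal positive charge and one methyl group. N2 is the other end, with one methyl group and a double bond to N8. The bond N8-N5 is drawn single, and it is drawn single in the product as well.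

The partner `c1csc([C:3]#[CH:1])c1` is a terminal alkyne. C1 is the end carbon and carries one hydrogen. C3 is the inner alkyne carbon and carries a thiophene ring, attached through a ring carbon next to sulfur. That thiophene ring is drawn the same on both sides of the arrow.

Now the bonds. Two bonds form: N2-C3 joins the nitrogen end with the methyl group to the carbon with the thiophene ring, and N5-C1 joins the nitrogen end with the methoxycarbonyl group to the carbon with the hydrogen. N2-N8 drops to a single bond, and C3-C1 drops to a double bond.

New in `COC(=O)[N:5]1[N:8](C)[N:2](C)[C:3](c2cccs2)=[CH:1]1` is a ring of five atoms holding all three nitrogens and both former alkyne carbons. It has no formal charges, and each nitrogen now has three neighbours.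

On geometries from B3LYP-D3(BJ)/def2-SVP throughout: electronic energies in the gas phase, with barriers from the separated molecules. At B3LYP-D3(BJ)/def2-SVP this step's barrier is 4.3 kcal/mol, at B3LYP-D3(BJ)/def2-TZVP 9.7 kcal/mol: a move by +5.4 kcal/mol. Of its class 279 steps are computed alike: for them that move has a median of +5.2 kcal/mol, and eight of ten lie between +3.7 kcal/mol and +6.3 kcal/mol: this step lies inside that span. A next step of this class computed alike: its barrier at B3LYP-D3(BJ)/def2-SVP plus the class's median, give or take 1.5 kcal/mol, is what to expect at B3LYP-D3(BJ)/def2-TZVP: it held in eight of ten or more of these steps. This step's own sum, 9.5 kcal/mol, misses its barrier at B3LYP-D3(BJ)/def2-TZVP by 0.2 kcal/mol: within the allowance; with nothing added the two barriers lie 5.4 kcal/mol apart; this step is one of the 279 steps counted.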